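Start with what is drawn. In `C[CH:5]=[N+:9]=[N-:7]`, C5 carries a methyl group and one hydrogen and is bonded to N9, and N7 is the terminal nitrogen. In `C1C[CH:3]=[C:4](C2OCCO2)C1`, C3 and C4 share the double bond of a five-membered carbon ring. C3 carries a hydrogen, while C4 carries a second five-membered ring, attached through the carbon that stands between its two oxygens. The step as drawn leads to `C[C@@H:5]1[N:9]=[N:7][C@H:3]2CCC[C@@:4]12C1OCCO1`.

As drawn, from left to right, this step is a 1,3-dipolar cycloaddition of a diazo compound to an alkene.

Which bonds change? C5-C4 and N7-C3 are the new bonds, and C4-C3 and C5-N9 each drop to a single bond. At the transition state the reacting atoms form a ring of five atoms.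

So what do you quote as the barrier of this one saddle point? Which kind of energy do you use, and from where do you count? Let us fix a setting: the setting, unless another is named: electronic energy, ωB97M-V/def2-TZVP//B3LYP-D3(BJ)/def2-SVP, the gas phase, with a barrier measured from the separated molecules. There, the calculation has a 13.7 kcal/mol barrier at ωB97M-V/def2-TZVP//B3LYP-D3(BJ)/def2-SVP in the gas phase, in electronic energy, above the separated molecules.

Now change the kind of energy. Take in zero-point energy and you have a 15.5 kcal/mol barrier at ωB97M-V/def2-TZVP//B3LYP-D3(BJ)/def2-SVP in the gas phase, in electronic energy with zero-point energy, above the separated molecules. Enthalpy comes next, with a 14.5 kcal/mol barrier at ωB97M-V/def2-TZVP//B3LYP-D3(BJ)/def2-SVP in the gas phase, in enthalpy, above the separated molecules. Free energy gives a 29.5 kcal/mol barrier at ωB97M-V/def2-TZVP//B3LYP-D3(BJ)/def2-SVP in the gas phase, in free energy (harmonic, 1 atm), above the separated molecules.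

What about the soft vibrations? The treatment of low modes after Grimme gives each vibration an entropy between that of a harmonic oscillator and that of a free rotor, closer to the rotor the softer the vibration, and it leaves zero-point energy and enthalpy harmonic. With that treatment you get a 29.5 kcal/mol barrier at ωB97M-V/def2-TZVP//B3LYP-D3(BJ)/def2-SVP in the gas phase, in free energy (low modes after Grimme, 1 atm), above the separated molecules. Then comes the standard state, and the harmonic treatment gives a 27.6 kcal/mol barrier at ωB97M-V/def2-TZVP//B3LYP-D3(BJ)/def2-SVP in the gas phase, in free energy (harmonic, 1 M), above the separated molecules. The low-mode treatment gives a 27.6 kcal/mol barrier at ωB97M-V/def2-TZVP//B3LYP-D3(BJ)/def2-SVP in the gas phase, in free energy (low modes after Grimme, 1 M), above the separated molecules.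

Until now you have counted from the separated molecules. How far apart do the two zeros lie? Counted from the complex of the two partners the barrier in electronic energy at B3LYP-D3(BJ)/def2-SVP in the gas phase is 6.6 kcal/mol higher than counted from the separated molecules. Keep basis-set superposition in mind: with a double-zeta basis, partners that sit close use each other's basis functions, so the complex and the saddle point both come out a few kcal/mol too low relative to the separated molecules.

Return now to the setting you began with. Counted from the complex, the electronic energy gives an 18.3 kcal/mol barrier at ωB97M-V/def2-TZVP//B3LYP-D3(BJ)/def2-SVP in the gas phase, in electronic energy, above the complex of the two partners. In free energy, the complex as zero gives a 23.3 kcal/mol barrier at ωB97M-V/def2-TZVP//B3LYP-D3(BJ)/def2-SVP in the gas phase, in free energy (harmonic, 1 M), above the complex of the two partners.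

Where does the step lead? The step shows a -31.9 kcal/mol reaction energy at B3LYP-D3(BJ)/def2-SVP in the gas phase, in electronic energy, between the minima at the two ends of the path. It ends with a -39.3 kcal/mol reaction energy at ωB97M-V/def2-TZVP//B3LYP-D3(BJ)/def2-SVP in the gas phase, in electronic energy, between the minima at the two ends of the path.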